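On the nitrone `C/[N+:3]([O-:8])=[CH:9]/c1cccc(Cl)c1`, N3 carries a methyl group and a formal positive charge, O8 a formal negative charge, and C9 a hydrogen and a chlorophenyl ring. On the alkene `C/[CH:2]=[CH:1]\C=O`, C1 bears a formyl group and C2 a methyl group. Drawn whole, the step is `C/[N+:3]([O-:8])=[CH:9]/c1cccc(Cl)c1.C/[CH:2]=[CH:1]\C=O>>C[N:3]1[O:8][C@H:2](C)[C@H:1](C=O)[C@@H:9]1c1cccc(Cl)c1`. The step drawn here, read from left to right, is a 1,3-dipolar cycloaddition of a nitrone to an alkene. Two bonds form, C9-C1 and O8-C2, and the atoms N3, O8, C2, C1 and C9 make up a ring of five atoms in the product. C1-C2 drops to a single bond, and so does C9-N3. The formyl group ends up on C1, next to the aryl-bearing C9, and the methyl group on C2, next to O8. The path treated here is exo, with the formyl group s-trans to the reacting C1-C2 double bond.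

The forecaster reasoned that the aldehyde would activate the alkene toward the nitrone. The forecaster argued that the chlorine on the aryl ring should lower the electron density of the nitrone and raise the barrier slightly. The forecaster inferred a figure for the barrier from these two groups. The forecaster expected an exothermic reaction, since two pi bonds would be traded for two sigma bonds in a ring of five atoms.

The first quantity to ask for is the height of the saddle point. For every energy below, unless the sentence names something else, read every energy as electronic energy at ωB97M-V/def2-TZVP on geometries from B3LYP-D3(BJ)/def2-SVP in the gas phase and every barrier as measured from the separated molecules. The calculation assigns the step an 8.4 kcal/mol barrier at ωB97M-V/def2-TZVP//B3LYP-D3(BJ)/def2-SVP in the gas phase, in electronic energy, above the separated molecules. On the height of that climb, the blind forecast of 15.5 kcal/mol for the barrier in electronic energy above the separated molecules at ωB97M-V/def2-TZVP//B3LYP-D3(BJ)/def2-SVP in the gas phase proved 7.1 kcal/mol too high.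

A barrier needs a zero, and the separated molecules are one of two available here. The other is the minimum at the reactant end of the path, where the two partners lie as a complex. From that second zero the same saddle point carries an 18.2 kcal/mol barrier at ωB97M-V/def2-TZVP//B3LYP-D3(BJ)/def2-SVP in the gas phase, in electronic energy, above the complex of the two partners. The two zeros can also be compared at the level that supplied the geometries. Counted from the complex of the two partners the barrier in electronic energy at B3LYP-D3(BJ)/def2-SVP in the gas phase is 11.0 kcal/mol higher than counted from the separated molecules. One caution: in a basis of this size each partner borrows the other's basis functions once the two are close, which lowers the complex and the transition state by a few kcal/mol against the separated molecules (basis-set superposition).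

The geometries can stay as they are while the energy is evaluated anew. The barrier in electronic energy above the separated molecules in the gas phase, always with the saddle point and the minima on both sides as optimised at B3LYP-D3(BJ)/def2-SVP, comes to 6.1 kcal/mol at B3LYP-D3(BJ)/def2-SVP, 5.4 kcal/mol at B3LYP-D3(BJ)/6-31G(d), 4.6 kcal/mol at PBE0-D3(BJ)/def2-SVP, 9.2 kcal/mol at ωB97X-D/6-311+G(d,p) and 8.4 kcal/mol at ωB97M-V/def2-TZVP. Three of these values can be set against the first one in turn. From B3LYP-D3(BJ)/def2-SVP to B3LYP-D3(BJ)/6-31G(d)//B3LYP-D3(BJ)/def2-SVP the barrier, counted from the separated molecules, moves by 0.7 kcal/mol: the two values count as about the same; both barriers are in electronic energy in the gas phase. Next, from B3LYP-D3(BJ)/def2-SVP to PBE0-D3(BJ)/def2-SVP//B3LYP-D3(BJ)/def2-SVP the barrier, counted from the separated molecules, falls by 1.5 kcal/mol; both barriers are in electronic energy in the gas phase. Finally, from B3LYP-D3(BJ)/def2-SVP to ωB97X-D/6-311+G(d,p)//B3LYP-D3(BJ)/def2-SVP the barrier, counted from the separated molecules, rises by 3.1 kcal/mol; both barriers are in electronic energy in the gas phase.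

What remains is where the step leads, the product `C[C@H]1ON(C)[C@@H](c2cccc(Cl)c2)[C@H]1C=O`. The step has a -28.7 kcal/mol reaction energy at ωB97M-V/def2-TZVP//B3LYP-D3(BJ)/def2-SVP in the gas phase, in electronic energy, between the separate, relaxed molecules of the two sides. The blind forecast of -23.0 kcal/mol for the reaction energy in electronic energy between the separate, relaxed molecules of the two sides at ωB97M-V/def2-TZVP//B3LYP-D3(BJ)/def2-SVP in the gas phase proved 5.7 kcal/mol too high. The path has a -18.6 kcal/mol reaction energy at ωB97M-V/def2-TZVP//B3LYP-D3(BJ)/def2-SVP in the gas phase, in electronic energy, between the minima at the two ends of the path. The calculation also gives a -9.1 kcal/mol reaction energy at B3LYP-D3(BJ)/def2-SVP in the gas phase, in electronic energy, between the minima at the two ends of the path.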